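`O=C(OCC)C1[CH:1](C(C(OCC)=O)=C(NC=1C)C)[c:3]1[c:6](-[c:9]2[c:5]([F:2])ccc[c:7]2[F:4])[n:8]c2sccn12`

I start at C6-C9. This single bond joins a phenyl ring at C9 to a fused bicycle at C6. C6 sits in a five-membered ring with C3 and N8. Another five-membered ring, holding sulfur, shares an edge with it. C3 holds a six-membered ring with a ring nitrogen, ethyl esters and methyl groups. H1 sits on the carbon of that ring attached to C3. Here is the whole molecule: `O=C(OCC)C1[CH:1](C(C(OCC)=O)=C(NC=1C)C)[c:3]1[c:6](-[c:9]2[c:5]([F:2])ccc[c:7]2[F:4])[n:8]c2sccn12`. No bond forms or breaks: this is the passage of two linked aromatic rings through one plane. Around C6-C9, N8 is bare, C3 bears a branched alkyl carbon, C7 bears a fluorine and C5 bears a fluorine. In the flat form C3 lines up with C7, and N8 with C5. I will watch those edges. The source of both geometries and energies is the neural network potential OrbMol v2.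

The forecaster saw fluorine on both flanking carbons of the phenyl ring, so neither flat approach avoided contact. On one edge F2 met the lone pair of N8, a mild steric clash but a real electrostatic repulsion, and on the other edge F4 ran into the dihydropyridine ring attached to C3 through a tertiary carbon. That ring was pictured roughly perpendicular to the fused plane, with its ester arms above and below, which put the small H1 in the plane and pointed it at the aryl group, so F4 pressed against H1 rather than against a carbon group. A little tilting of the dihydropyridine and the wide exterior angles of a five-membered ring were taken to soften the contact. The forecaster therefore called the minimum strongly twisted, pulled away from a full right angle by some conjugation but kept steep by the crowding at C3. The barrier was taken as the cost of reaching planarity with F4 against H1 and F2 against N8, partly repaid by bending and recovered conjugation, above that of a simple fluorinated biaryl and well below locked atropisomer values.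

Now I open the calculated path. The twist comes first. At the transition state the twist about C6-C9 comes to 0°; it is about 50° before the turn and about 50° after the turn. For the twist at the start the guess was 65°, about 15° too wide. The torsion C3-C6-C9-C5 is 180° at the saddle. Then I check the contacts. Where C3 passes C7, the nearest approach is H1···F4 at 1.90 Å. At the saddle point, where N8 meets C5, N8···F2 is down to 2.51 Å. The frame around the axis comes next. The angle N8-C6-C9 is 117° before the turn, 116° at the saddle point and 117° after the turn. Before the turn C6-C9 is 1.48 Å, at the saddle point 1.49 Å, after the turn 1.48 Å. The potential imitates ωB97M-V/def2-TZVPD. Now I turn to the energies. Numbers mean gas-phase electronic energy, counted from the first minimum, except where stated. I read a climb of 6.7 kcal/mol in electronic energy to the saddle point, and the same path gives a barrier of 6.7 kcal/mol in free energy at 298 K, Grimme's treatment of low modes. A single starting conformer lies behind the barrier. I hold the forecast against that. The guess for the barrier in electronic energy, 11.0 kcal/mol, proved 4.3 kcal/mol too high. Last, I look at the ends of the path. The end minus the start is 0.1 kcal/mol in electronic energy, too little to call one the lower. The free energy of the step at 298 K comes to 0.1 kcal/mol. One thing stays outside the path. One ring is symmetric about the axis in the drawing, so a turn in the opposite sense brings equivalent atoms together; it was not computed.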